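`N#Cc1cc[c:3](-[c:4]2[n:8][o:9][c:1](=O)[o:6]2)cc1`

I start with what is drawn. C3 is a ring carbon of the benzene ring, and the cyano group sits para to it. C4 carries that ring. C4 also belongs to a second ring, whose atoms run C4, N8, O9, C1, O6. That ring has five atoms. N8 is bonded to C4 and O9. C1 is bonded to O9 and O6, and it carries a carbonyl oxygen. I write the reaction down: `N#Cc1cc[c:3](-[c:4]2[n:8][o:9][c:1](=O)[o:6]2)cc1>>N#Cc1cc[c:3]([N:8]=[C:4]=[O:6])cc1.O=[C:1]=[O:9]`. As drawn, from left to right, this step is a loss of carbon dioxide from a dioxazolone to an isocyanate (the Lossen type).

Now I count the marked bonds. C3-N8 forms. C3-C4, N8-O9 and C1-O6 break. So the aryl group moves from C4 to N8. O6 stays on C4. C1 leaves with O9 and its carbonyl oxygen, and those three atoms make carbon dioxide. I am sure of that bookkeeping.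

From these structures one would expect N8-O9 to be the weakest link. The forecaster reasoned that N8-O9 and C1-O6 would lengthen at the outset, with the aryl group still on C4. The aryl group should swing over only after the crest. The forecaster argued that C3-N8 would form ahead of the loss of C3-C4, with C3 bridging C4 and N8. The crest should lie at the ring-opening stage, so the transition state should be early. The path should run in two stages: carbon dioxide would leave, then the aryl group would migrate. The weak N8-O9 bond should keep the barrier thermally accessible.

Now I follow the path, and I fix two conventions. Barriers are counted from the minimum at the reactant end of the path; unless something else is named they are given in electronic energy, in the gas phase, at B3LYP-D3(BJ)/def2-SVP. Also, by bond order is meant the Wiberg bond order in the IAO basis.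

I watch C3, N8, O9 and O6. At 1% of the stretch of the path in which the bonds change the electronic energy at B3LYP-D3(BJ)/def2-SVP in the gas phase is 10.8 kcal/mol above the minimum at the reactant end of the path, with C3-N8 at 2.40 Å (bond order 0.01), C3-C4 at 1.50 Å (1.00), N8-O9 at 1.44 Å (0.96), C1-O6 at 1.51 Å (0.84).

Where does the transition state lie? The transition state comes at 38% of the stretch of the path in which the bonds change. The blind forecast that the transition state would be early does not hold: the four forming and breaking bonds have made 45% of their change in bond order at the transition state, on average: by that measure (under 40% early, over 60% late) it is central; where it lies on the way, in per cent of the stretch, is another measure.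

How high is that crest? The calculation finds a 45.0 kcal/mol barrier in electronic energy above the minimum at the reactant end of the path at ωB97M-V/def2-TZVP//B3LYP-D3(BJ)/def2-SVP in the gas phase. Beside it stands a 42.6 kcal/mol barrier in electronic energy above the minimum at the reactant end of the path at B3LYP-D3(BJ)/def2-SVP in the gas phase. The blind forecast of 34.0 kcal/mol for the barrier in electronic energy above the minimum at the reactant end of the path at B3LYP-D3(BJ)/def2-SVP in the gas phase came out 8.6 kcal/mol too low.

Do the bonds change together or one after the other? Along the path C3-C4 lags behind C1-O6. Concerning C3, the blind forecast that C3-N8 would change before C3-C4 along the path stays open: the calculation does not settle it.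

I go on to C3-N8 and C3-C4 once more. At 50% of the stretch of the path in which the bonds change the electronic energy at B3LYP-D3(BJ)/def2-SVP in the gas phase is 38.7 kcal/mol above the minimum at the reactant end of the path, with C3-N8 at 2.01 Å (bond order 0.32), C3-C4 at 1.58 Å (0.72), N8-O9 at 2.12 Å (0.14), C1-O6 at 2.35 Å (0.07). The point at 50% of that stretch is not the path's end: its energy stands 86.4 kcal/mol above the minimum at the product end of the path. The calculation gives a reaction energy in electronic energy between the minima at the two ends of the path at B3LYP-D3(BJ)/def2-SVP in the gas phase that comes to -47.7 kcal/mol.

And the shape of the path? The blind forecast that the path would run in two stages does not hold: the path has a single stage.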